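Barrier notes on one saddle point, for rereading later. In `CC(=O)O[C:7]1=[CH:6][C:8](=O)[CH2:3]1>>CC(=O)O[C:7]([CH:6]=[C:8]=O)=[CH2:3]` the acetoxy group sits on C7 through its single-bonded oxygen. C7 is doubly bonded to C6, which carries one hydrogen. C6 is joined to C8, the ketone carbon with its oxygen. C3 is a methylene bridging C8 and C7. The ring of the reactant has four members, all carbon.

Reading across the arrow: C8-C3 breaks. C6-C7 drops to a single bond. C8-C6 rises to a double bond, and C7-C3 rises to a double bond. So C8 ends up with double bonds to oxygen and to C6, C3 ends up as a terminal methylene on C7, and the acetoxy group stays on C7.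

The step drawn here, read from left to right, is an electrocyclic ring opening of a cyclobutenone to a vinylketene.

Open questions for this step. How high is its barrier? From which point does the count start? How far does the number move when the level of theory changes and the geometries stay put?

Before any number, the convention: unless something else is named, an energy here is an electronic energy at ωB97M-V/def2-TZVP on geometries from B3LYP-D3(BJ)/def2-SVP in the gas phase and a barrier is counted from the reactant at its lowest located minimum. For the climb from `CC(=O)OC1=CC(=O)C1` to the saddle point, the calculation gives a 26.3 kcal/mol barrier at ωB97M-V/def2-TZVP//B3LYP-D3(BJ)/def2-SVP in the gas phase, in electronic energy, above the reactant at its lowest located minimum.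

Now the zero. The reactant at its lowest located minimum is one place to start counting. The minimum at the reactant end of the path is a starting point of its own. Counting from there, the climb comes out as a 26.3 kcal/mol barrier at ωB97M-V/def2-TZVP//B3LYP-D3(BJ)/def2-SVP in the gas phase, in electronic energy, above the minimum at the reactant end of the path.

Now the level, with the geometries held fixed. Set side by side, on the geometries optimised at B3LYP-D3(BJ)/def2-SVP, the saddle point's and those of the minima on both sides, the barrier in electronic energy above the reactant at its lowest located minimum in the gas phase comes to 23.3 kcal/mol at B3LYP-D3(BJ)/def2-SVP, 27.5 kcal/mol at M06-2X/6-31G(d), 26.5 kcal/mol at PBE0-D3(BJ)/def2-SVP, 27.7 kcal/mol at ωB97X-D/6-311+G(d,p) and 26.3 kcal/mol at ωB97M-V/def2-TZVP.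

Each level also has its shift against the one that made the geometries. From B3LYP-D3(BJ)/def2-SVP to M06-2X/6-31G(d)//B3LYP-D3(BJ)/def2-SVP the barrier, counted from the reactant at its lowest located minimum, rises by 4.2 kcal/mol; both barriers are in electronic energy in the gas phase. Next, from B3LYP-D3(BJ)/def2-SVP to PBE0-D3(BJ)/def2-SVP//B3LYP-D3(BJ)/def2-SVP the barrier, counted from the reactant at its lowest located minimum, rises by 3.2 kcal/mol; both barriers are in electronic energy in the gas phase. Last, from B3LYP-D3(BJ)/def2-SVP to ωB97X-D/6-311+G(d,p)//B3LYP-D3(BJ)/def2-SVP the barrier, counted from the reactant at its lowest located minimum, rises by 4.4 kcal/mol; both barriers are in electronic energy in the gas phase.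

Where does the step lead? It leads to `C=C(C=C=O)OC(C)=O`, with the ring gone. The step carries a 2.3 kcal/mol reaction energy at ωB97M-V/def2-TZVP//B3LYP-D3(BJ)/def2-SVP in the gas phase, in electronic energy, between the minima at the two ends of the path. It also has a 0.7 kcal/mol reaction energy at B3LYP-D3(BJ)/def2-SVP in the gas phase, in electronic energy, between the minima at the two ends of the path.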